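Here is the structure you asked about: `c1[c:8](n(C(C)=O)c2ccccc21)[C:1](=O)[N:2]1[CH2:5][CH2:4][CH:6]([CH2:3][CH2:7]1)[C:9](=O)N(C)Cc1ccccc1`. Begin at the acetyl group, which sits on the nitrogen of an indole. The benzene ring of that indole is fused to the nitrogen ring, and stepping along from the acetyl-bearing nitrogen brings us to its neighbour C8. C8 carries the carbonyl carbon C1, and C1 is bonded to N2, which makes an amide. N2 belongs to a piperidine ring, the chain C7-C3-C6-C4-C5-N2 closing on itself through the N2-C7 bond. You asked what this ring does. The motion is a piperidine ring moving out of its chair. Every atom keeps its bonded partners along the way. A neural network potential named OrbMol v2 provided geometries and energies.

Now look at what sits on the ring. C6 lies across the ring from N2 and bears C9, a carbonyl carbon whose amide nitrogen holds a methyl group and a benzyl group. N2 bears the indole carbonyl, and C3, C4, C5 and C7 are plain methylene carbons. The indole and the benzyl group therefore hang from opposite ends of the ring.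

The drawing leaves some things open. Which way does C9 point from the ring at the start? What shape does the ring reach? Does N2 keep its bonds in a plane while the ring moves? How far does the amide tilt about C1-N2, and how deep does the ring pucker?

Take them in turn. The chair is the one in which C9 on C6 is axial. The path starts from this chair, which need not be the lower one. The two minima are a chair and a boat-like form. In the chair the total of the bond angles around N2 is about 360°, at the transition state 359°, in the boat-like form about 360°. The tilt about C1-N2, counted from flat, measures about 15° in the transition state. The ring's puckering amplitude moves from 0.55 Å through 0.55 Å in the transition state to 0.73 Å.

Before the energies, a word on where they come from. The potential approximates ωB97M-V in def2-TZVPD. Now for the climb itself. Barriers start from the starting form, in gas-phase electronic energy. The path crosses a saddle point 9.3 kcal/mol above the start. The path started from one starting conformer. The end lies 3.9 kcal/mol above the start. That leaves 5.4 kcal/mol for the reverse step. The opposite chair lies beyond this step and was left out.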